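I start with what is drawn: `c1c(cc(-n2cc(nn2)[C:8](C)=[CH2:3])cc1)C(=O)/C=C/c1cc(c(OC)cc1)O.C1CCC[CH:5]C1>>C1C[CH:5]([CH2:3][C:8](C)c2nnn(c2)-c2cccc(C(=O)/C=C/c3ccc(OC)c(O)c3)c2)CCC1`. C3 is a terminal methylene carbon of the substrate. C8 bears a methyl group and the triazole ring. That ring links to a benzene ring that bears the ketone. C5 is the radical carbon of the cyclohexyl radical. The bond C3-C5 forms. The C3-C8 bond becomes a single bond. In the product the radical centre is C8. The drawing shows an addition of a carbon radical to the methylene carbon of a vinyl arene.

Before any energy, I take up the forecaster's reasoning. The forecaster reasoned that the cyclohexyl radical would be nucleophilic and that the electron-poor triazole would modestly help the transition state. The forecaster expected the radical on C8 to be tertiary and delocalised into the triazole. It reasoned that this stabilisation should lower the barrier below that of a simple alkene. The forecaster assumed that long-range attraction between the partners would lower the energy further. Then came the energy of the whole step. The forecaster reasoned that turning a pi bond into a sigma bond would release energy. It expected a stabilised tertiary radical to replace the secondary one. It thought that the lost conjugation of the alkene would take some of that energy back.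

Now I commit to the calculation. Gas-phase electronic energy is meant, measured from the isolated molecules, save where noted. The source of the energies and geometries is a neural network potential named OrbMol v2. For the new bond C3-C5 the calculation finds a barrier that comes to 2.2 kcal/mol above the separated molecules, in electronic energy. As for the climb, the blind guess of 4.5 kcal/mol for the barrier in electronic energy above the isolated molecules turned out 2.3 kcal/mol too high. The path was traced from a single initial conformer.

Next I change the kind of energy. The treatment of low modes after Grimme places each vibration's entropy between that of a harmonic oscillator and that of a free rotor, the softer the vibration the closer to the rotor, while zero-point energy and enthalpy stay harmonic. The barrier measured from the isolated molecules rises by 14.3 kcal/mol when free energy (298 K and 1 atm, low modes after Grimme) takes the place of electronic energy. I write that down as a barrier that comes to 16.5 kcal/mol above the separate molecules, in free energy.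

From where do I count? I move the count and compare. Counting from the complex of both partners instead of the separate molecules puts 6.4 kcal/mol on the electronic barrier. I note a barrier that comes to 8.6 kcal/mol above the complex of both partners, in electronic energy. Its free-energy partner is a barrier that comes to 9.8 kcal/mol above the two partners' complex, in free energy.

Last, I ask where the step leads. The two minima have a -28.8 kcal/mol reaction energy between the two end minima (the zero here is the complex, not the separate molecules), in electronic energy. The two sides show a -35.2 kcal/mol reaction energy between the separate, relaxed molecules of both sides, in electronic energy. The blind forecast of -25.0 kcal/mol for the reaction energy in electronic energy between the isolated, relaxed molecules of both sides proved 10.2 kcal/mol too high. The potential approximates ωB97M-V with def2-TZVPD. To match DFT on similar steps, the energy of the separated reactants was raised by four tenths of a kcal/mol.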